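A first look at the structures takes in the drawn step `O=c1o[cH:8][cH:2][cH:7][c:9]1Cl.[CH:3]#[CH:1]>>O=C1O[C@@H:8]2[CH:2]=[CH:7][C@@:9]1(Cl)[CH:3]=[CH:1]2`. The forecaster pictured the ring as a four-carbon unit running through C8, C2, C7 and C9, with the alkyne as the two-carbon partner. The step drawn here, read from left to right, is a Diels-Alder reaction of a 2-pyrone with an alkyne. Here partner A is `O=c1o[cH:8][cH:2][cH:7][c:9]1Cl`, which bears C2, C7, C8 and C9, and partner B is `[CH:3]#[CH:1]`, which bears C1 and C3.

Two bonds form, C9-C3 and C8-C1. As drawn, C7-C2 rises to a double bond, C9-C7 and C2-C8 drop to single bonds, and the triple bond C3-C1 becomes a double bond. C8 is bonded to the ring oxygen and bears a hydrogen, whereas C9 bears the chlorine and is bonded to the carbonyl carbon.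

The forecaster reasoned that reaching the transition state would cost the ring part of its delocalisation. It also reasoned that the alkyne brought no activating group. Neither partner should then be strongly polarised toward the other. The forecaster concluded that both points should push the barrier up.

The two ends of the ring were expected to behave differently. The forecaster mistakenly reasoned that the ring oxygen pushed electron density onto C8 and made it the nucleophilic end; in fact that oxygen donates toward C2 and C9, and C8 is the electrophilic end. On the same mistaken view, it judged C9 less nucleophilic on account of the chlorine and the carbonyl group. The forecaster expected C8-C1 to be noticeably shorter than C9-C3 at the transition state. Both distances would stay long beside a finished single bond. The forecaster concluded that the transition state would be central.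

The calculation locates a saddle point with a single imaginary frequency of 544i cm-1, and the path runs in one stage. The optimised structure has C8-C1 measuring 2.14 Å at the transition state. The forecast of 2.15 Å for C8-C1 is 0.01 Å longer than the calculated value and counts as a hit. The second forming bond appears with C9-C3 measuring 2.28 Å. The forecast of 2.35 Å for C9-C3 is 0.07 Å longer than the calculated value and counts as a hit. For comparison, the finished bonds appear with C8-C1 measuring 1.52 Å at the product end of the path and C9-C3 measuring 1.53 Å.

The energies come next, and energies are given in enthalpy at B3LYP-D3(BJ)/def2-TZVP//B3LYP-D3(BJ)/def2-SVP in the gas phase, unless something else is named, and a barrier is counted from the separated molecules. Across the whole step the calculation gives a reaction energy of -27.7 kcal/mol in enthalpy between the separate, relaxed molecules of the two sides at B3LYP-D3(BJ)/def2-TZVP//B3LYP-D3(BJ)/def2-SVP in the gas phase. The climb to the saddle point has its own account, starting from the cost of reshaping each molecule. The 20.5 kcal/mol of electronic energy to distort partner A, the 11.0 kcal/mol of electronic energy to distort partner B and the electronic interaction energy of -13.6 kcal/mol between them add up to the barrier of 17.9 kcal/mol in electronic energy above the separated molecules at B3LYP-D3(BJ)/def2-SVP in the gas phase. In enthalpy the step carries a barrier of 21.0 kcal/mol in enthalpy above the separated molecules at B3LYP-D3(BJ)/def2-TZVP//B3LYP-D3(BJ)/def2-SVP in the gas phase. The blind forecast of 28.0 kcal/mol for the barrier in enthalpy above the separated molecules at B3LYP-D3(BJ)/def2-TZVP//B3LYP-D3(BJ)/def2-SVP in the gas phase lies 7.0 kcal/mol over the calculated value.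

The last question concerns the bonds themselves, and the bond orders are of Wiberg's kind, in the IAO basis and the charges are IAO charges, at B3LYP-D3(BJ)/def2-SVP. How far have they come at the saddle point? The optimised structure carries a C8-C1 bond order of 0.38 at the transition state and a C9-C3 bond order of 0.30. Within the ring it has a C7-C2 bond order of 1.46, a C9-C7 bond order of 1.37 and a C2-C8 bond order of 1.35. The former alkyne unit carries a C3-C1 bond order of 2.52. C8-C1 stands at 38% of its change in bond order, and C9-C3 stands at 31% of its change in bond order. On average the two forming bonds stand at 34% of their change in bond order. The blind forecast that the transition state would be central does not hold: the saddle point is early. B3LYP-D3(BJ)/def2-TZVP puts this step's reaction energy too high: on the same geometries ωB97M-V/def2-TZVP gives -36.3 kcal/mol in enthalpy.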